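What the forecaster had was the drawing: the structures, the bonds that change, the level, the medium and the question. What it could not see was any number from the calculation. The drawing is `CC[CH:3]=[N+:8]=[N-:9].CO[C:5]#[CH:7]>>CC[C@@H:3]1[N:8]=[N:9][C:5](OC)=[CH:7]1`.

The step drawn here, read from left to right, is a 1,3-dipolar cycloaddition of a diazo compound to an alkyne.

Partner A is `CC[CH:3]=[N+:8]=[N-:9]`, which bears C3, N8 and N9, and partner B is `[CH:7]#[C:5]OC`, which bears C5 and C7. C3 bears the ethyl group and a double bond to N8, and N8 is drawn with a double bond to N9. C5 bears the methoxy group and a triple bond to C7. C3-C7 and N9-C5 form, so a ring of five atoms closes. C3-N8 drops to a single bond, and the triple bond between C5 and C7 is drawn as a double bond in the product.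

The forecaster reasoned that C3 would be the nucleophilic end of the dipole. It thought the methoxy group would push electron density onto C7. The forecaster mistakenly concluded that C3 and C7 were the natural pair, though both are nucleophilic ends and polarity would match C3 with C5, and it expected the C3-C7 contact to be the shorter one at the transition state. It expected the contact from N9 to C5 to be noticeably longer.

For the height of the step, the forecaster argued that the methoxy group would raise the frontier orbital energies of the alkyne and make the pairing with the dipole a poorer match. It also expected a cost in entropy for organising two partners into a tight ring. The forecaster thought the step would be strongly exothermic. It therefore expected an early transition state, with both forming bonds still long.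

Now the calculation. Along the path the bonds change in one stage. On the carbon side, the optimised saddle point has a C3-C7 distance of 2.26 Å at the transition state. The forecast of 2.20 Å for C3-C7 came out 0.06 Å too short, which counts as a hit. On the nitrogen side it has an N9-C5 distance of 2.48 Å. The forecast of 2.50 Å for N9-C5 came out 0.02 Å too long, which counts as a hit. For scale, the path ends with a C3-C7 distance of 1.49 Å at the product end of the path and an N9-C5 distance of 1.43 Å.

How far have the bonds come at that point? The bond orders are of Wiberg's kind, in the IAO basis and the charges are IAO charges, at B3LYP-D3(BJ)/def2-SVP. Among the bonds of the partners, the saddle point has C3-N8 with a bond order of 1.33 at the transition state, C7-C5 with a bond order of 2.47 and N8-N9 with a bond order of 2.27. Beside them stand C3-C7 with a bond order of 0.28 and N9-C5 with a bond order of 0.20. C3-C7 has covered 27% of the way to its product bond order, and N9-C5 has covered 18% of the way to its product bond order. On average the two forming bonds stand at 22% of their change in bond order, and the structure has a synchronicity of 0.80 at the transition state. The blind forecast that the transition state would be early holds: the saddle point is early.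

Charge has also moved between the two molecules. Partner A has given up 0.10 e of charge at the transition state, and partner B has taken up 0.10 e of charge at the transition state.

Energies come next. The level is ωB97M-V/def2-TZVP//B3LYP-D3(BJ)/def2-SVP in the gas phase, the energies are given in free energy (low modes after Grimme, 1 atm) and a barrier is counted from the complex of the two partners, unless something else is named. For the frontier orbitals, the gap from the HOMO of partner B to the LUMO of partner A at B3LYP-D3(BJ)/def2-SVP, 5.4 eV, is smaller than the gap from the HOMO of partner A to the LUMO of partner B at B3LYP-D3(BJ)/def2-SVP, 7.1 eV.

Then the price of bending the two molecules into the shape they have at the saddle point. The 12.9 kcal/mol of electronic energy to distort partner A, the 11.1 kcal/mol of electronic energy to distort partner B and the electronic interaction energy of -12.8 kcal/mol between them add up to the barrier of 11.2 kcal/mol in electronic energy above the separated molecules at B3LYP-D3(BJ)/def2-SVP in the gas phase.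

Across the whole step, the calculation arrives at a reaction energy of -57.8 kcal/mol in free energy (low modes after Grimme, 1 atm) between the minima at the two ends of the path at ωB97M-V/def2-TZVP//B3LYP-D3(BJ)/def2-SVP in the gas phase. The climb to the saddle point comes out as a 20.7 kcal/mol barrier in free energy (low modes after Grimme, 1 atm) above the complex of the two partners at ωB97M-V/def2-TZVP//B3LYP-D3(BJ)/def2-SVP in the gas phase. The blind forecast of 23.0 kcal/mol for the barrier in free energy (low modes after Grimme, 1 atm) above the complex of the two partners at ωB97M-V/def2-TZVP//B3LYP-D3(BJ)/def2-SVP in the gas phase came out 2.3 kcal/mol too high.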